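`COC(OC)[C@:1](C)([CH2:4][CH:5]=[CH2:7])[CH:8]=[CH2:2]`

The ring of six atoms where the bonds change runs C1, C4, C5, C7, C2, C8 and back to C1, and at the transition state it is a boat. In the reactant that ring is still open, with a gap between C7 and C2.

Reactant: `COC(OC)[C@:1](C)([CH2:4][CH:5]=[CH2:7])[CH:8]=[CH2:2]`. C1 is a quaternary stereocentre with four different groups on it: a methyl group, a dimethoxymethyl group, a vinyl group made of C8 and C2, and an allyl group made of C4, C5 and C7. Going through the allyl arm, C4 is the methylene attached to C1, C5 is the alkene methine, and C7 is the terminal methylene. In the vinyl arm, C8 is the alkene methine on C1 and C2 is the terminal methylene. C5, C7, C8 and C2 carry no substituents.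

In one step, C7-C2 forms and C4-C1 breaks. C5-C4 rises to a double bond, and C1-C8 rises to a double bond. C7-C5 drops to a single bond, and C8-C2 drops to a single bond. The methyl group and the dimethoxymethyl group are outside the ring, and both stay attached to C1.

Product: `COC(OC)/[C:1](C)=[CH:8]/[CH2:2][CH2:7][CH:5]=[CH2:4]`. This is an open chain, which reads acetal carbon, C1, C8, C2, C7, C5, C4. C1 is now an alkene carbon holding the methyl and dimethoxymethyl groups, and it is no longer a stereocentre. Across the double bond to C8, the dimethoxymethyl group and C2 are drawn on opposite sides, with the methyl group on the same side as C2. C2 and C7 are two linked methylenes, and C5 and C4 make up a terminal vinyl group. The reactant and the product are isomers, each with two carbon-carbon double bonds.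

A card of this reaction's class is counted over 32 reactions that we have computed ourselves, each with a path that joins its two ends; each is, as drawn, a Cope rearrangement; all of them are computed here along the path that passes through a boat-shaped saddle point and forms the new stereogenic double bond in the (E) form, start from a 3,3-disubstituted 1,5-diene, and vary in the second group on the saturated carbon that bears a methyl group. A barrier counts from the minimum at the reactant end of the path; all energies are electronic, at ωB97M-V/def2-TZVP//B3LYP-D3(BJ)/def2-SVP in the gas phase. Eight of ten barriers of the card lie between 40.9 kcal/mol and 47.0 kcal/mol; the median is 44.5 kcal/mol. As an estimate for a member left out, the median of the others has a mean absolute error of 1.8 kcal/mol; for 56% of the members it lies within two kcal/mol. The card's estimate for this reaction, made without it, comes to 44.5 kcal/mol. The calculation gives a barrier of 44.4 kcal/mol. Against the card's middle eight tenths this barrier lies inside the span. At 0.1 kcal/mol too high, the estimate's miss is smaller than the card's mean error of 1.8 kcal/mol. At the saddle point, for C7-C2 eight of ten of the card's reactions have 2.28 Å to 2.41 Å, the card estimates 2.36 Å, and the calculation gives 2.30 Å; for C4-C1 eight of ten of the card's reactions have 2.28 Å to 2.34 Å, the card estimates 2.30 Å, and the calculation gives 2.29 Å. The saddle point is central, judged by how far the bond changes have come.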